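Let us start from what is drawn. The diene of the methyl member is `C[C:8]([CH:1]=[CH2:5])=[CH2:4]`, that of the cyano member is `N#C[C:8]([CH:1]=[CH2:5])=[CH2:4]`, and both meet the same nitroalkene, `O=[N+]([O-])[CH:6]=[CH2:2]`. The group that we change sits on C8. C8 itself takes up no new bond, but it is joined to C4, one of the two diene ends, and to C1. The other diene end, C5, lies beyond C1. On the nitroalkene, the nitro group stands on C6, and C2 is the plain methylene end. Two bonds form: C5-C2 and C4-C6. With them a six-membered carbocycle closes, as in `C[C:8]1=[CH:1][CH2:5][CH2:2][C@@H:6]([N+](=O)[O-])[CH2:4]1`. Inside it, C1-C8 rises to a double bond, while C5-C1, C8-C4 and C2-C6 each drop to a single bond. In both members the reacting atoms make a ring of six at the saddle point, and both are endo.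

What would one expect from the structures alone? The forecaster reasoned that the nitro group pulls electrons out of its alkene, so that the barrier should depend on what the diene can give at C4 and C5. A methyl group on C8 was expected to feed some density into the diene, above all at C4. The forecaster thought that a cyano group would draw density out and leave two poor partners facing each other. It reasoned that the pairing of C5 with C2 would suit the cyano diene and would trim the gap without reversing it. The forecaster expected the methyl member to have the lower barrier.

Before any energy, the convention: barriers are counted from the separated molecules; unless something else is named they are given in electronic energy, in the gas phase, at ωB97M-V/def2-TZVP//B3LYP-D3(BJ)/def2-SVP. On the order of the two members, the blind forecast that the methyl member would have the lower barrier holds: the barrier in electronic energy above the separated molecules at ωB97M-V/def2-TZVP//B3LYP-D3(BJ)/def2-SVP in the gas phase for the methyl member, 15.1 kcal/mol, is lower than that for the cyano member, 16.7 kcal/mol. The blind forecast of 2.0 kcal/mol for the gap by which the methyl member would lie below the other, both barriers taken in electronic energy above the separated molecules at ωB97M-V/def2-TZVP//B3LYP-D3(BJ)/def2-SVP in the gas phase, came out 0.4 kcal/mol too large, which counts as a hit. Stated from one member to the other, the barrier in electronic energy above the separated molecules at ωB97M-V/def2-TZVP//B3LYP-D3(BJ)/def2-SVP in the gas phase of the cyano member lies 1.6 kcal/mol above that of the methyl member.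

Now we look at the two saddle points, and for that we need one more convention: bond orders are Wiberg bond orders in the IAO basis and charges are IAO charges, at B3LYP-D3(BJ)/def2-SVP. In the calculation, the transition state is early in both members. We ask next about the two new bonds of the methyl member, where at the transition state of the methyl member, C5-C2 is further along than C4-C6. How evenly do the six bonds change in each case? Here the synchronicity at the transition state of the methyl member, 0.72, is smaller than that at the transition state of the cyano member, 0.86. C4 is the reacting atom next to the changed group, and the optimised structures show a charge of -0.25 e on C4 at the transition state of the methyl member and a charge of -0.23 e on C4 at the transition state of the cyano member. For the rest of the reacting atoms, the two members are about the same in the mean share of their change in bond order that the two forming bonds have made, the charge on C5, the charge on C2 and the charge on C6, all at the transition state. Where the step ends is our next question, and the reaction energy in electronic energy between the separate, relaxed molecules of the two sides at ωB97M-V/def2-TZVP//B3LYP-D3(BJ)/def2-SVP in the gas phase for the methyl member, -51.3 kcal/mol, and that for the cyano member, -51.4 kcal/mol, are about the same. We close with the level of the geometries themselves, at which the barrier in electronic energy above the separated molecules at B3LYP-D3(BJ)/def2-SVP in the gas phase for the cyano member, 9.4 kcal/mol, is higher than that for the methyl member, 7.2 kcal/mol.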